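Made and broken in `[BH3-:6][NH3+:7].C/[N:4]=[CH:5]/c1cc(F)cc(F)c1>>[BH2:6][NH2:7].C[NH:4][CH2:5]c1cc(F)cc(F)c1` are four bonds: H7-N4 and H6-C5 are new, while H7-N7 and B6-H6 are gone. As drawn, from left to right, this step is a transfer of two hydrogens from an amine borane to an imine. On the left, the amine borane has one boron, B6, and one nitrogen, N7, bonded to each other; B6 carries three hydrogens, H6 among them, and a formal minus charge, and N7 carries three hydrogens, H7 among them, and a formal plus charge. The imine has N4 doubly bonded to C5. N4 carries a methyl group. C5 carries one hydrogen and a benzene ring, and that ring has two fluorines, both meta to the ring carbon joined to C5. On the right, the boron product has two hydrogens on B6 and two on N7, with B6 and N7 bonded to each other and both formal charges gone. C5-N4 drops to a single bond. The second product is an amine: N4 now holds the methyl group, the former H7 and C5. C5 is a methylene carbon that holds the former H6, its original hydrogen and the fluorinated ring. By reaction energy is meant the difference between the separate, relaxed molecules of the two sides; both levels are run on one set of geometries, from B3LYP-D3(BJ)/def2-SVP; the energies are electronic, in the gas phase. At B3LYP-D3(BJ)/def2-SVP this step's reaction energy is -24.5 kcal/mol; at B3LYP-D3(BJ)/def2-TZVP it is -24.0 kcal/mol; the shift is +0.5 kcal/mol. In this class, with 127 steps counted, the same change of level shifts the reaction energy by +1.1 kcal/mol in the median, by +0.5 kcal/mol to +1.8 kcal/mol in eight of ten; among those counted, this step lies at the lower end of that span. With a further step of this class in hand, its reaction energy at B3LYP-D3(BJ)/def2-SVP plus 1.1 kcal/mol stands for the one at B3LYP-D3(BJ)/def2-TZVP, with a margin of 0.7 kcal/mol, that span's farthest reach from its median; the margin is on the shift between the two levels alone, not on how accurate either level is. This step by the rule: -24.5 kcal/mol plus 1.1 kcal/mol comes to -23.4 kcal/mol; at B3LYP-D3(BJ)/def2-TZVP the calculation gives -24.0 kcal/mol, 0.6 kcal/mol away, inside the margin.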